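A: Here is the drawn step: `COc1cc2ncnc(O[c:7]3ccc4c(C(=O)Nc5ccc(Cl)cc5)cccc4[cH:3]3)c2cc1OC.[CH3:6]>>COc1cc2ncnc(O[C:7]3C=Cc4c(C(=O)Nc5ccc(Cl)cc5)cccc4[C@@H:3]3[CH3:6])c2cc1OC`. C3 carries one hydrogen and sits next to C7. C7 carries the oxygen that links the two ring systems, and the amide group stands on the neighbouring fused ring.

B: Which bonds change?

A: C3-C6 forms between C3 and the methyl radical, and C7-C3 becomes a single bond. In kind, the step is an addition of a small carbon radical to a ring carbon of a six-membered aromatic ring.

B: What would one expect from those structures?

A: The forecaster reasoned that attack at C3 should leave one benzene ring intact, so the step should be clearly exothermic. It expected the radical left on C7 to spread into that ring, with help from the oxygen. The forecaster argued that the barrier should sit below that of addition to benzene. It reasoned that dispersion contact with the large substrate should help further. The forecaster concluded that the transition state should be early, so the forming bond should be long.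

B: What does the optimised transition state have?

A: It has a C3-C6 distance of 2.24 Å at the transition state. The forecast of 2.31 Å for C3-C6 proved 0.07 Å too long.

B: And the ring bond?

A: The calculation gives C7-C3 of length 1.36 Å in the path's first minimum, a C7-C3 distance of 1.38 Å at the saddle and a C7-C3 distance of 1.49 Å in the path's last minimum. The new bond comes to a C3-C6 distance of 1.54 Å at the end of the path.

B: How large is the barrier?

A: Gas-phase electronic energy is meant, measured from the separated molecules. Behind both geometries and energies stands the neural network potential OrbMol v2. The climb comes out as a 5.5 kcal/mol barrier. The blind forecast of 5.5 kcal/mol for the barrier proved right to the printed digit. The path started from a single starting conformer.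

B: And the balance of the two sides?

A: The step closes with a reaction energy that comes to -25.7 kcal/mol between the separate, relaxed molecules of the two sides. The potential mimics ωB97M-V in def2-TZVPD. The energy of the separated reactants was raised by four tenths of a kcal/mol, a shift fitted to DFT on similar steps.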